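Student: For `Cc1ccc([SiH2:3][CH2:9][C:7]#[N:2])cc1>>Cc1ccc([SiH2:3][N:2]=[C:7]=[CH2:9])cc1`, how high is the barrier, and how much does that number differ from one level of theory to another?

Tutor: Si3-N2 has to form and Si3-C9 has to break. Read the two drawings side by side. In the reactant, silicon carries the methyl-bearing benzene ring, two hydrogens and the methylene carbon C9. C9 is joined to C7, and C7 has a triple bond to N2. In the product, silicon stands on N2, and the chain N2, C7, C9 has a double bond on each side of C7. So silicon has passed from one end of a three-atom chain to the other, and its ring and two hydrogens travel with it.

As drawn, from left to right, this step is a 1,3 shift of silicon from carbon to nitrogen in alpha-silyl nitriles.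

The saddle point and the minima on both sides were optimised at B3LYP-D3(BJ)/def2-SVP in the gas phase, which makes this the geometry's own level. Every other level here is a single point on those structures. What stays open is this. How high does the saddle point stand above the reactant? What does each of the other levels give for that height? And where does the product stand against the reactant?

One convention comes ahead of the energies: unless something else is named, an energy here is an electronic energy at B3LYP-D3(BJ)/def2-SVP in the gas phase, and a barrier is counted from the reactant at its lowest located minimum. The step carries a 54.4 kcal/mol barrier at B3LYP-D3(BJ)/def2-SVP in the gas phase, in electronic energy, above the reactant at its lowest located minimum.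

Now the single points, one level at a time. Keeping the basis set of the optimisation and changing to another functional, the calculation arrives at a 53.0 kcal/mol barrier at PBE0-D3(BJ)/def2-SVP//B3LYP-D3(BJ)/def2-SVP in the gas phase, in electronic energy, above the reactant at its lowest located minimum. Two levels remain, and these two share a basis set of their own. One of them yields a 50.0 kcal/mol barrier at M06-2X/def2-TZVP//B3LYP-D3(BJ)/def2-SVP in the gas phase, in electronic energy, above the reactant at its lowest located minimum. The other gives a 53.3 kcal/mol barrier at ωB97X-D/def2-TZVP//B3LYP-D3(BJ)/def2-SVP in the gas phase, in electronic energy, above the reactant at its lowest located minimum.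

Now the far end of the path, taken in the same sequence. For the step as a whole, the calculation has an 8.9 kcal/mol reaction energy at B3LYP-D3(BJ)/def2-SVP in the gas phase, in electronic energy, between the reactant and the product, each at its lowest located minimum. Next stands a 9.8 kcal/mol reaction energy at PBE0-D3(BJ)/def2-SVP//B3LYP-D3(BJ)/def2-SVP in the gas phase, in electronic energy, between the reactant and the product, each at its lowest located minimum. Then comes an 8.9 kcal/mol reaction energy at M06-2X/def2-TZVP//B3LYP-D3(BJ)/def2-SVP in the gas phase, in electronic energy, between the reactant and the product, each at its lowest located minimum. The sequence closes with a 10.3 kcal/mol reaction energy at ωB97X-D/def2-TZVP//B3LYP-D3(BJ)/def2-SVP in the gas phase, in electronic energy, between the reactant and the product, each at its lowest located minimum.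

How far does each barrier lie from the one at the geometry's own level? Go through the levels once more, in the same sequence, and keep your eye on the direction as well as the size. With B3LYP-D3(BJ)/def2-SVP as the reference, PBE0-D3(BJ)/def2-SVP//B3LYP-D3(BJ)/def2-SVP gives a barrier, counted from the reactant at its lowest located minimum, that is 1.4 kcal/mol lower, in electronic energy in the gas phase. For the next level, with B3LYP-D3(BJ)/def2-SVP as the reference, M06-2X/def2-TZVP//B3LYP-D3(BJ)/def2-SVP gives a barrier, counted from the reactant at its lowest located minimum, that is 4.4 kcal/mol lower, in electronic energy in the gas phase. And for the remaining one, with B3LYP-D3(BJ)/def2-SVP as the reference, ωB97X-D/def2-TZVP//B3LYP-D3(BJ)/def2-SVP gives a barrier, counted from the reactant at its lowest located minimum, that is 1.1 kcal/mol lower, in electronic energy in the gas phase.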